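`CC[B:8](CC)[CH2:9]/[CH:1]=[CH:7]/F`

Notes to self, start with the drawing. Boron B8 carries two ethyl groups and sits on the methylene carbon C9; C9 is joined to C1, C1 is double-bonded to C7, and C7 carries the fluorine. With labels the step reads `CC[B:8](CC)[CH2:9]/[CH:1]=[CH:7]/F>>CC[B:8](CC)[C@@H:7](F)[CH:1]=[CH2:9]`.

The step drawn here, read from left to right, is a 1,3-borotropic shift of an allylboron compound.

At boron, the B8-C7 bond forms and the B8-C9 bond breaks. Along the chain, C1-C7 drops to a single bond and C9-C1 rises to a double bond. In the product, boron and fluorine share C7, and C9 is a terminal methylene.

The forecaster pictured boron as trivalent and electron-deficient, with no need of outside activation. It reasoned that the barrier should stay below that of a thermal shift of a carbon group. The forecaster argued that fluorine should make C7 a poorer donor toward boron. It expected this to push the barrier above that of a plain shift in an allylboron compound without fluorine. The forecaster expected a cost from giving up the more substituted alkene and the conjugation of fluorine with it. It mistakenly thought a fluorine lone pair would pay back part of that by donating into the empty boron orbital on the same carbon, but that carbon is saturated in the product and keeps the two out of conjugation. The forecaster concluded that this supposed payback would fall short and that the reaction should be uphill.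

Now for numbers. What follows is electronic energy at ωB97M-V/def2-TZVP on geometries from B3LYP-D3(BJ)/def2-SVP in the gas phase wherever nothing else is named, with each barrier counted from the reactant at its lowest located minimum. On that footing the calculation gives a 14.8 kcal/mol barrier in electronic energy above the reactant at its lowest located minimum at ωB97M-V/def2-TZVP//B3LYP-D3(BJ)/def2-SVP in the gas phase. On the height of the climb: the blind forecast of 17.0 kcal/mol for the barrier in electronic energy above the reactant at its lowest located minimum at ωB97M-V/def2-TZVP//B3LYP-D3(BJ)/def2-SVP in the gas phase was 2.2 kcal/mol too high.

The minimum at the reactant end of the path is a second place to start the count. Counted that way, the saddle point stands at a 13.6 kcal/mol barrier in electronic energy above the minimum at the reactant end of the path at ωB97M-V/def2-TZVP//B3LYP-D3(BJ)/def2-SVP in the gas phase.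

Next question: what does the choice of method do, with the structures kept as they are? The barrier in electronic energy above the reactant at its lowest located minimum in the gas phase, always with the saddle point and the minima on both sides as optimised at B3LYP-D3(BJ)/def2-SVP, comes to 16.5 kcal/mol at B3LYP-D3(BJ)/def2-SVP, 16.1 kcal/mol at B3LYP-D3(BJ)/6-31G(d), 13.4 kcal/mol at M06-2X/6-311+G(d,p), 13.1 kcal/mol at PBE0-D3(BJ)/def2-TZVP and 14.8 kcal/mol at ωB97M-V/def2-TZVP. Each shift below is taken against the level of the geometries. In electronic energy in the gas phase, the change from B3LYP-D3(BJ)/def2-SVP to B3LYP-D3(BJ)/6-31G(d)//B3LYP-D3(BJ)/def2-SVP moves the barrier, counted from the reactant at its lowest located minimum, by 0.4 kcal/mol, which counts as about the same. Next, in electronic energy in the gas phase, the change from B3LYP-D3(BJ)/def2-SVP to M06-2X/6-311+G(d,p)//B3LYP-D3(BJ)/def2-SVP lowers the barrier, counted from the reactant at its lowest located minimum, by 3.1 kcal/mol. Then, in electronic energy in the gas phase, the change from B3LYP-D3(BJ)/def2-SVP to PBE0-D3(BJ)/def2-TZVP//B3LYP-D3(BJ)/def2-SVP lowers the barrier, counted from the reactant at its lowest located minimum, by 3.4 kcal/mol.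

The two solvents come last, each with two continuum models. Going from the gas phase to a conductor-like polarizable continuum model of toluene at B3LYP-D3(BJ)/def2-SVP, in electronic energy, moves the barrier, counted from the reactant at its lowest located minimum, by 0.2 kcal/mol, which counts as about the same, and going from the gas phase to the SMD (solvation model based on density) continuum model of toluene at B3LYP-D3(BJ)/def2-SVP, in electronic energy, moves the barrier, counted from the reactant at its lowest located minimum, by 0.3 kcal/mol, which counts as about the same. For the polar medium, going from the gas phase to a conductor-like polarizable continuum model of acetonitrile at B3LYP-D3(BJ)/def2-SVP, in electronic energy, moves the barrier, counted from the reactant at its lowest located minimum, by 0.4 kcal/mol, which counts as about the same, and going from the gas phase to the SMD (solvation model based on density) continuum model of acetonitrile at B3LYP-D3(BJ)/def2-SVP, in electronic energy, moves the barrier, counted from the reactant at its lowest located minimum, by 0.6 kcal/mol, which counts as about the same.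

Last question: where does the step lead? The path closes with a reaction energy in electronic energy between the minima at the two ends of the path at B3LYP-D3(BJ)/def2-SVP in the gas phase that comes to 2.5 kcal/mol. Its two ends also carry a reaction energy in electronic energy between the minima at the two ends of the path at ωB97M-V/def2-TZVP//B3LYP-D3(BJ)/def2-SVP in the gas phase that comes to 1.8 kcal/mol. The two sides show a reaction energy in electronic energy between the separate, relaxed molecules of the two sides at ωB97M-V/def2-TZVP//B3LYP-D3(BJ)/def2-SVP in the gas phase that comes to 1.5 kcal/mol. The blind forecast of 4.0 kcal/mol for the reaction energy in electronic energy between the separate, relaxed molecules of the two sides at ωB97M-V/def2-TZVP//B3LYP-D3(BJ)/def2-SVP in the gas phase was 2.5 kcal/mol too high.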